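A: Start from the drawings. The methyl member is `C=[C:4]([C:7](C)=[O:3])[C:5](C)=O`, the hydroxy member `C=[C:4]([C:7](O)=[O:3])[C:5](C)=O`. In each, C4 is an alkene carbon that bears two carbonyl carbons, C5 and C7.
B: And the one group that differs?
A: It sits on C7, which is double-bonded to O3. C7 keeps all its neighbours. It stands next to C4 and next to O3, the two atoms that trade the acetyl carbon C5.
B: Name the event.
A: C5-O3 forms and C5-C4 breaks. As drawn, C7-C4 rises to a double bond and C7-O3 drops to a single bond. The product is an allene with an acetoxy group on C7, for the methyl member `C=[C:4]=[C:7](C)[O:3][C:5](C)=O`. At the transition state the reacting atoms form a ring of four atoms.
B: What would one say from the structures alone?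
A: The forecaster pictured a polar acyl shift in which negative charge would be shared between O3 and C4. It reasoned that a lone pair of the hydroxy group would feed toward O3, and that O3 would then attack C5 more willingly. The forecaster mistakenly thought the charged fragment would look like a carboxylate, though that fragment keeps its O-H and would resemble the enolate of an acid. It expected the methyl group to give only weak help. The forecaster therefore expected the hydroxy member to have the lower barrier.
B: The convention, please.
A: Here energies are given in electronic energy at ωB97M-V/def2-TZVP//B3LYP-D3(BJ)/def2-SVP in the gas phase, unless something else is named, and a barrier is counted from the minimum at the reactant end of the path. On the order of the two, the blind forecast that the hydroxy member would have the lower barrier does not hold: the barrier in electronic energy above the minimum at the reactant end of the path at ωB97M-V/def2-TZVP//B3LYP-D3(BJ)/def2-SVP in the gas phase for the hydroxy member, 65.6 kcal/mol, is higher than that for the methyl member, 57.3 kcal/mol.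
B: The size of the gap?
A: The blind forecast of 3.0 kcal/mol for the gap by which the hydroxy member would lie below the other, both barriers taken in electronic energy above the minimum at the reactant end of the path at ωB97M-V/def2-TZVP//B3LYP-D3(BJ)/def2-SVP in the gas phase, came out 11.3 kcal/mol too large. Stated directly, the barrier in electronic energy above the minimum at the reactant end of the path at ωB97M-V/def2-TZVP//B3LYP-D3(BJ)/def2-SVP in the gas phase of the hydroxy member lies 8.3 kcal/mol above that of the methyl member.
B: Where does each step end?
A: In the calculation the reaction energy in electronic energy between the minima at the two ends of the path at ωB97M-V/def2-TZVP//B3LYP-D3(BJ)/def2-SVP in the gas phase for the hydroxy member, 40.7 kcal/mol, is higher than that for the methyl member, 21.4 kcal/mol.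
B: Then the saddle points. How are charge and bond order defined?
A: Throughout, charges are IAO charges and bond orders are Wiberg bond orders in the IAO basis, at B3LYP-D3(BJ)/def2-SVP. For the methyl case the two forming and breaking bonds have made 57% of their change in bond order on average at the transition state of the methyl member, and the transition state of the methyl member is central.
B: The other one?
A: There the two forming and breaking bonds have made 62% of their change in bond order on average at the transition state of the hydroxy member, and the transition state of the hydroxy member is late.
B: O3 takes up the acetyl carbon. What sits on it?
A: By the computed charges, the charge on O3 at the transition state of the hydroxy member, -0.40 e, is more negative than that at the transition state of the methyl member, -0.36 e.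
B: Anything that the change on C7 leaves alone?
A: Yes, the two members are about the same in the charge on C5 and the synchronicity, all at the transition state.
B: That leaves the carbon that gives up the acetyl group. Which charge on C4 goes with the lower barrier?
A: In this pair the lower barrier in electronic energy above the minimum at the reactant end of the path at ωB97M-V/def2-TZVP//B3LYP-D3(BJ)/def2-SVP in the gas phase goes with the less negative charge on C4 at the transition state.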